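The problem as set concerns the fragmentation `[H]/N=[C:5](N)\[CH:4]=[C:8](\N)[C:9](C)=O>>[H]/N=[C:5](/N)[C:9](C)=O.N[C:8]#[CH:4]`, in which the reactant `[H]/N=C(N)\C=C(\N)C(C)=O` gives the two products `[H]/N=C(/N)C(C)=O` and `C#CN`. How high is the barrier, and where between the two sides does the saddle point lie? The energies are electronic energies at B3LYP-D3/TZVP in the gas phase, each side as the set optimised it, each molecule on its own: the energies and the saddle point come from the RGD1 data set, which assigned the saddle point to this reaction with a trained classifier and reports no path followed from it at a DFT level. Ours are the bond orders (Wiberg, IAO basis) and the IAO charges, at B3LYP-D3(BJ)/def2-SVP on the set's geometries.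

The solution begins with the drawn structures. In the reactant, C4 and C8 share a double bond; C4 carries the amidine carbon C5, and C8 carries an amino group and the acetyl carbon C9. In the products, C5 and C9 are bonded to each other, and C4 and C8 share a triple bond. Hence C9-C5 forms, while C9-C8 breaks and C5-C4 breaks. The reacting atoms form a ring of four atoms at the transition state.

The forecaster reasoned that two strong single bonds between unsaturated carbons must be given up for one sigma and one pi bond. It reasoned that a four-centre arrangement overlaps poorly, so that the barrier should be very high. The forecaster argued that loss of the reactant's conjugation should add to the cost. The forecaster pictured the acetyl carbon bridging C8 and C5, so that the bond to C8 should be strongly stretched and the contact to C5 long but developing.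

For the height, the computed saddle point has a barrier of 97.5 kcal/mol above the reactant. On that energy, the blind forecast of 102.0 kcal/mol for the barrier was 4.5 kcal/mol too high. The two sides differ by a 41.2 kcal/mol reaction energy. The way back has a 56.2 kcal/mol reverse barrier above the separate products.

The geometry of the four-atom ring comes next: the optimised structure has lengths of 1.80 Å for C9-C5 and 1.60 Å for C9-C8 and 2.15 Å for C5-C4 at the transition state. The forecast of 2.00 Å for C9-C5 was 0.20 Å too long. For the bond to C8, the forecast of 2.15 Å for C9-C8 was 0.55 Å too long. How far each bond has changed is read from the bond orders: C9-C5 has made 64% of its change in bond order, and C9-C8 has made 22% of its change in bond order. Beside these, C5-C4 has made 74% of its change in bond order. As to position, the three forming and breaking bonds have made 53% of their change in bond order on average, and the saddle point is central.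

In short: a barrier of 97.5 kcal/mol above the reactant at B3LYP-D3/TZVP; a central transition state.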